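You begin at selenium, which carries a methyl group and a doubly bonded oxygen, and at the carbon next to it, which carries two methyl groups and a chain: `C[Se@:7](=[O:5])[C@:8](C)(CCC1CC1)[CH3:1]>>C[Se:7][OH:5].C[C:8](CCC1CC1)=[CH2:1]`. The step drawn here, read from left to right, is a selenoxide syn elimination. What stands on the left? One molecule, the selenoxide `C[Se@](=O)C(C)(C)CCC1CC1`. Which of its methyl groups takes part? The one built on C1, which holds H1. The chain on C8 runs through two methylene groups. It ends in a three-membered ring. Now trace the atoms on the left: O5 on Se7, Se7 on C8, C8 on C1, C1 on H1, a line of five atoms whose two ends, O5 and H1, meet in the new bond. What stands on the right? Two molecules. In `C[Se:7][OH:5]`, selenium keeps its methyl group and holds a hydroxyl group made of O5 and the former H1. The other, `[CH2:1]=[C:8](C)CCC1CC1`, is an alkene with C1 as its methylene end, and C8 bears the remaining methyl group and the chain. Which bond is new? H1-O5 forms. Which bonds are gone? H1-C1 breaks, and C8-Se7 breaks. C1-C8 rises to a double bond. And O5, drawn double to selenium on the left, stands single to it on the right. A reaction energy here is the product side's energy less the reactant side's, taken between the separate, relaxed molecules of the two sides; energies, geometries and harmonic frequencies alike come from B3LYP-D3(BJ)/def2-SVP, gas phase; the class is one in which one molecule becomes two; each species counts as an ideal gas at 1 atm, 298.15 K. This step's reaction energy: 3.4 kcal/mol in electronic energy, -11.6 kcal/mol in free energy; the correction is -15.0 kcal/mol. One molecule ends as two, so vibration has turned into free motion: the entropy term alone comes to -13.5 kcal/mol; zero-point energy and thermal enthalpy make up the other -1.5 kcal/mol of the correction. For the 8,144 computed steps of whatever class in which one molecule becomes two, the largest with 24 non-hydrogen atoms, the corrections centre on a median of -15.1 kcal/mol, with four in five between -17.1 kcal/mol and -13.3 kcal/mol; for a similar step of a class not counted here: take 15.1 kcal/mol off its electronic reaction energy; margin 2.0 kcal/mol. The margin is too narrow for some kinds of splitting, though, which take off about 18 kcal/mol. Within the class, over 106 counted steps, the correction has its median at -15.1 kcal/mol; -16.4 kcal/mol to -14.1 kcal/mol holds four of five; this step lies inside that range. The reaction energy in free energy of a further step of this class is estimated by its electronic reaction energy less 15.1 kcal/mol, the margin being 1.3 kcal/mol, that range's farthest reach from its median; both margins are on the correction between the two kinds of energy, neither on the level's own error. The coarser rule, worked on this step, gives -11.7 kcal/mol where the calculation has -11.6 kcal/mol: 0.1 kcal/mol apart, inside the coarser rule's margin of 2.0 kcal/mol. The class's rule on this step: 3.4 kcal/mol less 15.1 kcal/mol gives -11.7 kcal/mol, 0.1 kcal/mol from the computed -11.6 kcal/mol, inside the class's margin of 1.3 kcal/mol; the two estimates are equally close.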